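`N#C[C:10]1=[C:9](C#N)[C@:4]2(c3cc(F)cc(F)c3)[CH:1]=[CH:8][C@H:11]1[CH2:3][CH2:6]2`

The bonds that have to be broken are C4-C6 and C11-C3, and the bond that has to be made double is C3-C6, in the step `N#C[C:10]1=[C:9](C#N)[C@:4]2(c3cc(F)cc(F)c3)[CH:1]=[CH:8][C@H:11]1[CH2:3][CH2:6]2>>N#C[c:10]1[c:9](C#N)[c:4](-c2cc(F)cc(F)c2)[cH:1][cH:8][cH:11]1.[CH2:3]=[CH2:6]`. As drawn, from left to right, this step is a retro-Diels-Alder loss of an alkene from a bicyclooctadiene to an arene. The reactant `N#C[C:10]1=[C:9](C#N)[C@:4]2(c3cc(F)cc(F)c3)[CH:1]=[CH:8][C@H:11]1[CH2:3][CH2:6]2` has two bridgehead carbons, C4 and C11, joined by three bridges of two carbons each. The first bridge is C9-C10, drawn as a double bond, with a cyano group on each of its two carbons; C9 is bonded to C4, and C10 to C11. The second bridge is C1-C8, also drawn as a double bond, and each of its carbons bears one hydrogen; C1 is bonded to C4, and C8 to C11. The third bridge consists of two methylene groups, C3 and C6, joined by a single bond, with C6 bonded to C4 and C3 bonded to C11. Any two bridges close a six-membered ring with the two bridgeheads. Bridgehead C4 carries a difluorophenyl group, whose two fluorine atoms stand meta to the ring carbon bonded to C4, and bridgehead C11 bears one hydrogen. Both C4-C6 and C11-C3 break, and the two methylene carbons leave as ethene `[CH2:3]=[CH2:6]`, in which C3-C6 rises to a double bond. The carbons C4, C9, C10, C11, C8 and C1 make up the new benzene ring of `N#C[c:10]1[cH:11][cH:8][cH:1][c:4](-c2cc(F)cc(F)c2)[c:9]1C#N`: C4-C9, C4-C1, C10-C11 and C11-C8 gain double-bond character, and C9-C10 and C8-C1, double bonds in the reactant, become ring bonds of the arene. In that ring C4 bears the difluorophenyl group, C9 and C10 the cyano groups, and C1, C8 and C11 one hydrogen each. In this class one molecule passes through the saddle point; level, geometries and harmonic frequencies: B3LYP-D3(BJ)/def2-SVP, gas phase; both barriers count from the reactant at its lowest located minimum. The energy that vibrations keep at absolute zero, the zero-point energy, differs between starting point and saddle point: that difference is added. 30.1 kcal/mol in electronic energy, 27.4 kcal/mol with zero-point energy: a correction of -2.7 kcal/mol. 113 reactions of the class are counted: their median correction is -2.7 kcal/mol, and four of five run from -3.0 kcal/mol to -2.5 kcal/mol. Among these reactions a correction of -2.7 kcal/mol brought the electronic barrier to the one with zero-point energy, within a margin of 0.3 kcal/mol, in at least four cases in five. Here: 30.1 kcal/mol less 2.7 kcal/mol leaves 27.4 kcal/mol, against 27.4 kcal/mol computed: 0.0 kcal/mol apart, inside the margin.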